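As drawn, the reactant `CO[C:1]([O:5][CH2:7][C:4](Br)=[CH2:2])=[CH2:8]` carries a methoxy group on C1, the carbon that also bears the terminal methylene C8 and the oxygen O5. O5 is joined through the methylene C7 to C4, which holds a bromine atom and the terminal methylene C2. On the way to `CO[C:1](=[O:5])[CH2:8][CH2:2][C:4](Br)=[CH2:7]`, C8-C2 forms and O5-C7 breaks. Within the same step C1-O5 rises to a double bond and C8-C1 drops to a single bond. On the other flank C7-C4 rises to a double bond and C4-C2 drops to a single bond. At the transition state the reacting atoms form a ring of six atoms, in a boat shape.

The forecaster reasoned that the methoxy group on C1 would stabilise positive character developing there as the carbon-oxygen bond stretches, and that this should bring the barrier below that of an unsubstituted parent. The bromine on C4 was expected to act as a mild spectator. The forecaster thought the boat arrangement would carry a penalty against the chair alternative, so that the two effects should be combined in the estimate. For the reaction energy, the forecaster argued that exchanging a carbon-oxygen single bond and a carbon-carbon double bond for a carbon-carbon single bond and a carbonyl group should release energy, and that an ester product should benefit beyond what a simple aldehyde would.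

A convention is needed at this point: energies are given in electronic energy at ωB97M-V/def2-TZVP//B3LYP-D3(BJ)/def2-SVP in the gas phase, unless something else is named, and a barrier is counted from the reactant at its lowest located minimum. For this saddle point the calculation finds a barrier of 28.4 kcal/mol in electronic energy above the reactant at its lowest located minimum at ωB97M-V/def2-TZVP//B3LYP-D3(BJ)/def2-SVP in the gas phase. On the height of the step, the blind forecast of 31.0 kcal/mol for the barrier in electronic energy above the reactant at its lowest located minimum at ωB97M-V/def2-TZVP//B3LYP-D3(BJ)/def2-SVP in the gas phase came out 2.6 kcal/mol too high. The blind forecast of -28.0 kcal/mol for the reaction energy in electronic energy between the separate, relaxed molecules of the two sides at ωB97M-V/def2-TZVP//B3LYP-D3(BJ)/def2-SVP in the gas phase came out 9.4 kcal/mol too high.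

The kind of energy comes next. With vibrations included, going from electronic energy to electronic energy with zero-point energy at B3LYP-D3(BJ)/def2-SVP in the gas phase lowers the barrier, counted from the reactant at its lowest located minimum, by 1.4 kcal/mol. Going from electronic energy to enthalpy at B3LYP-D3(BJ)/def2-SVP in the gas phase lowers the barrier, counted from the reactant at its lowest located minimum, by 1.6 kcal/mol. The harmonic treatment yields a barrier of 28.1 kcal/mol in free energy (harmonic, 1 atm) above the reactant at its lowest located minimum at ωB97M-V/def2-TZVP//B3LYP-D3(BJ)/def2-SVP in the gas phase. The other treatment of the low modes leads to a barrier of 27.4 kcal/mol in free energy (low modes after Grimme, 1 atm) above the reactant at its lowest located minimum at ωB97M-V/def2-TZVP//B3LYP-D3(BJ)/def2-SVP in the gas phase. The standard state of a free energy for a dissolved species is the reference concentration of one mole per litre assigned to each species, in place of the reference pressure used for a gas. Under that convention the optimised structures give a barrier of 27.4 kcal/mol in free energy (low modes after Grimme, 1 M) above the reactant at its lowest located minimum at ωB97M-V/def2-TZVP//B3LYP-D3(BJ)/def2-SVP in the gas phase.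

The level of theory remains to be varied: on the geometries optimised at B3LYP-D3(BJ)/def2-SVP, the saddle point's and those of the minima on both sides, the barrier in electronic energy above the reactant at its lowest located minimum in the gas phase comes to 23.1 kcal/mol at B3LYP-D3(BJ)/def2-SVP, 22.5 kcal/mol at B3LYP-D3(BJ)/def2-TZVP, 28.9 kcal/mol at M06-2X/6-31G(d), 29.0 kcal/mol at ωB97X-D/def2-SVP and 28.4 kcal/mol at ωB97M-V/def2-TZVP. Against the level of the geometry, going from B3LYP-D3(BJ)/def2-SVP to B3LYP-D3(BJ)/def2-TZVP//B3LYP-D3(BJ)/def2-SVP, in electronic energy in the gas phase, moves the barrier, counted from the reactant at its lowest located minimum, by 0.6 kcal/mol, which counts as about the same. For the two remaining functionals, going from B3LYP-D3(BJ)/def2-SVP to M06-2X/6-31G(d)//B3LYP-D3(BJ)/def2-SVP, in electronic energy in the gas phase, raises the barrier, counted from the reactant at its lowest located minimum, by 5.8 kcal/mol, and going from B3LYP-D3(BJ)/def2-SVP to ωB97X-D/def2-SVP//B3LYP-D3(BJ)/def2-SVP, in electronic energy in the gas phase, raises the barrier, counted from the reactant at its lowest located minimum, by 5.9 kcal/mol.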